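I start from the drawing: `F[C:1]1=[CH:2][CH2:6][CH2:3][CH:4]=[CH:7]1.N#C/[CH:10]=[CH:11]\C#N>>F[c:1]1[cH:2][cH:6][cH:3][cH:4][cH:7]1.N#C[CH2:10][CH2:11]C#N`. Partner A is `F[C:1]1=[CH:2][CH2:6][CH2:3][CH:4]=[CH:7]1`, which bears C1, C2, C3, C4, H6, C6, C7 and H3, and partner B is `N#C/[CH:10]=[CH:11]\C#N`, which bears C10 and C11. Fluorine sits on C1, and C2 stands between C1 and C6. C6 and C3 are neighbours in the ring, and each carries two hydrogens; the two that concern me are H6 on C6 and H3 on C3. C4 is the ring neighbour of C3 on the far side, and it is joined by a double bond to C7. In partner B, C10 and C11 are joined by a double bond, and each of them bears a cyano group.

As drawn, from left to right, this step is a transfer of two hydrogens from a dihydroarene to an alkene, drawn as one step.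

Now I write down the bookkeeping. H6 has to leave C6 and land on C10. H3 has to leave C3 and land on C11. So H6-C6 and C3-H3 break, while H6-C10 and H3-C11 form. C10-C11 drops to a single bond.

Three questions are open for me. Is there an intermediate on the way? How do the two hydrogens travel? Which partner gives up electrons?

I take the path itself next. The path runs in one stage. The saddle point has a single imaginary frequency of 1299i cm-1. Its geometry shows lengths of 1.47 Å for H6-C10 and 1.50 Å for H3-C11 and 1.30 Å for H6-C6 and 1.28 Å for C3-H3 at the transition state.

Lengths alone leave me wanting a measure of progress, and I fix that measure now: by bond order is meant the Wiberg bond order in the IAO basis, by charge the IAO charge, at B3LYP-D3(BJ)/def2-SVP. The bond order of H6-C10 at the transition state, 0.37, and that of H3-C11, 0.34, are about the same, and the bond order of H6-C6 at the transition state, 0.54, and that of C3-H3, 0.56, are about the same. I follow the pairs along the path. Along the path H6-C10 and H3-C11 change together, and along the path H6-C6 and C3-H3 change together. How far has the whole change come? The four forming and breaking bonds have made 40% of their change in bond order on average at the transition state. I place the saddle point accordingly: the transition state is early.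

Now the electrons. Partner A has given up 0.28 e of charge at the transition state, and partner B has taken up 0.28 e of charge at the transition state.

How high is the climb? I settle the convention here: unless something else is named, an energy here is an electronic energy with zero-point energy at ωB97M-V/def2-TZVP on geometries from B3LYP-D3(BJ)/def2-SVP in the gas phase, and a barrier is counted from the separated molecules. The calculation gives a 28.1 kcal/mol barrier in electronic energy with zero-point energy above the separated molecules at ωB97M-V/def2-TZVP//B3LYP-D3(BJ)/def2-SVP in the gas phase.

What does it cost to bend each partner into shape? The electronic distortion energy of partner B at B3LYP-D3(BJ)/def2-SVP in the gas phase, 12.4 kcal/mol, is smaller than that of partner A, 32.3 kcal/mol. I split one barrier into its parts: the 32.3 kcal/mol of electronic energy to distort partner A, the 12.4 kcal/mol of electronic energy to distort partner B and the electronic interaction energy of -24.2 kcal/mol between them add up to the barrier of 20.5 kcal/mol in electronic energy above the separated molecules at B3LYP-D3(BJ)/def2-SVP in the gas phase.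

Where does the step end? I close the ledger with a -39.1 kcal/mol reaction energy in electronic energy with zero-point energy between the separate, relaxed molecules of the two sides at ωB97M-V/def2-TZVP//B3LYP-D3(BJ)/def2-SVP in the gas phase.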